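Which bonds have to be made and broken in `[BH3-:4][NH3+:5].CC(=O)OC[CH:8]=[O:7]>>[BH2:4][NH2:5].CC(=O)OC[CH2:8][OH:7]`? The step drawn here, read from left to right, is a transfer of two hydrogens from an amine borane to a carbonyl group. Two bonds form, H5-O7 and H4-C8, and two break, H5-N5 and B4-H4.

Now take the two molecules in turn. Where do the hydrogens come from? They come from `[BH3-:4][NH3+:5]`, an amine borane in which one boron, B4, is joined to one nitrogen, N5. As drawn, B4 bears three hydrogens and a formal negative charge, and N5 bears three hydrogens and a formal positive charge. Look at those six hydrogens and pick out the two that move: H4 sits on boron and H5 on nitrogen. The other four stay where they are.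

What receives the pair? The partner is `CC(=O)OC[CH:8]=[O:7]`, an aldehyde. Its reacting carbon, C8, carries a double bond to O7, one hydrogen and a methylene group. That methylene group leads through an oxygen to an acetyl group, so the molecule is an ester as well, and none of the bonds of the ester group changes in this step.

Which hydrogen goes where? You can trace it from the bond changes: H5 passes from N5 to O7, and H4 passes from B4 to C8. C8-O7 drops to a single bond.

What is new at the end? You now have `CC(=O)OC[CH2:8][OH:7]`, where C8 bears two hydrogens and O7 bears the former H5 as a hydroxyl group. Beside it stands `[BH2:4][NH2:5]`, with two hydrogens on B4, two on N5 and no formal charge on either atom.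

On geometries from B3LYP-D3(BJ)/def2-SVP throughout: electronic energies in the gas phase, with barriers from the complex of the two partners. The barriers here count from the complex to which the two molecules first bind: at B3LYP-D3(BJ)/def2-SVP it lies 15.6 kcal/mol below them, and from them the barrier would read -5.5 kcal/mol, a negative number. Keep basis-set superposition in mind: with a double-zeta basis, partners that sit close use each other's basis functions, so the complex and the saddle point both come out a few kcal/mol too low relative to the separated molecules. At B3LYP-D3(BJ)/def2-SVP this step's barrier is 10.1 kcal/mol, at ωB97M-V/def2-TZVP 14.3 kcal/mol: a move by +4.2 kcal/mol. The class's own record, 155 steps computed alike: a median move of +3.4 kcal/mol, eight of ten from +2.4 kcal/mol to +4.3 kcal/mol: this step lies inside that span. For a next step of this class computed alike: add the class's median to the barrier at B3LYP-D3(BJ)/def2-SVP and allow for 1.0 kcal/mol: in eight of ten or more of these steps the sum lay that near the barrier at ωB97M-V/def2-TZVP. On this step itself 10.1 kcal/mol with the median added gives 13.5 kcal/mol, 0.8 kcal/mol from the 14.3 kcal/mol at ωB97M-V/def2-TZVP: within that allowance; taken as it is, the barrier at B3LYP-D3(BJ)/def2-SVP misses that at ωB97M-V/def2-TZVP by 4.2 kcal/mol; this step is one of the 155 steps counted.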